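`C[S@+:5]([O-])[c:8]1ccc[cH:9][c:10]1-[n:7]1[cH:2]nc(-c2ccc(F)cc2)[c:6]1-[c:3]1ccncc1`

The part that moves is the N7-C10 bond, which joins the five-membered imidazole ring to the benzene ring in this molecule: `C[S@+:5]([O-])[c:8]1ccc[cH:9][c:10]1-[n:7]1[cH:2]nc(-c2ccc(F)cc2)[c:6]1-[c:3]1ccncc1`

The pyridyl ring is attached to the imidazole through the C6-C3 bond, the methylsulfinyl group is attached to the benzene ring through the C8-S5 bond, and a fluorophenyl ring also sits on the imidazole. The step is a turn around the bond that joins two aromatic rings, through the flat form. Of the four atoms beside the axis, C8 bears a sulfur substituent, C9 bears a hydrogen, C6 bears an aryl ring and C2 bears a hydrogen. OrbMol v2 (a neural network potential) gave the energies and geometries. In the flat form C6 lines up with C9, and C2 with C8. The passage with C6 facing C8 was not computed.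

The forecaster saw large groups on C8 and C6 and hydrogens only on C2 and C9, and took the stated passage as the easier one, since each large group then met a hydrogen. The opposite passage, the forecaster reasoned, would push sulfinyl against pyridyl and cost far more. The five-membered ring splayed its substituents outward, which was judged to soften both contacts. The forecaster also pictured the pyridyl ring standing almost square to the imidazole, with H9 pressing on its face, and the sulfinyl oxygen turning towards the acidic H2 for a weak attraction. Bending of the angles at C10 and N7 was expected to relieve further strain in the flat form. The forecast was therefore a moderate barrier, clearly below that of a locked atropisomer and well above that of an unhindered aryl imidazole. The start was pictured as strongly twisted, but tilted away from a right angle by the oxygen contact and by stacking with the pyridyl ring.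

The answer now turns to the calculation. The potential stands in for ωB97M-V with def2-TZVPD. The angle between the two ring planes is about 85° at the start, 3° in the transition state and about 65° at the end. For the twist at the start the forecast came to 70°, about 15° too narrow. The measure is gas-phase electronic energy, from the first minimum. The turn costs a climb of 12.4 kcal/mol to the saddle point. The path began from one initial conformer. For the barrier the guess stood at 15.0 kcal/mol, 2.6 kcal/mol too high. End minus start is 0.7 kcal/mol, too little to call one the lower.

The contacts on the two edges complete the picture of the saddle point. At the transition state, where C6 meets C9, C3···H9 is down to 2.19 Å. On the edge where C2 faces C8, the closest contact at the transition state is H2···S5 at 2.28 Å. The dihedral angle C6-N7-C10-C8 measures 176° at the saddle point. At the start N7-C10 is 1.43 Å, at the saddle point 1.44 Å, at the end 1.43 Å. At the saddle point the angle N7-C10-C9 comes to 119°; it is 119° at the start and 120° at the end.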